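How high is the barrier of this step, given that one saddle point can be quoted as several different numbers?

Let us begin with the drawing, because everything else grows out of it: `CC(C)(C)[N:6]([CH:2]=[O:8])[Si:3](C)(C)C>>CC(C)(C)/[N:6]=[CH:2]/[O:8][Si:3](C)(C)C`. On the left, N6 carries three groups: a tert-butyl group, the trimethylsilyl group through Si3, and the formyl carbon C2. C2 in turn bears a hydrogen and is double-bonded to O8. On the right, the tert-butyl group is still on N6, and the trimethylsilyl group sits on O8.

The step drawn here, read from left to right, is a 1,3-shift of a silyl group from nitrogen to oxygen.

Reading the two sides against each other, Si3-O8 forms and Si3-N6 breaks, while N6-C2 rises to a double bond and C2-O8 drops to a single bond.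

Now, what might one expect from the structures alone? The forecaster pictured silicon briefly bonded to both N6 and O8. It reasoned that silicon would tolerate that higher coordination well. It also expected some cost from partly breaking the delocalization at the amide nitrogen. For the end of the path, the forecaster expected the loss of that delocalization to work against the reaction. It reasoned that the stronger silicon-oxygen bond would override this loss. It also thought that taking silicon off N6 would give the three groups there some relief. The forecaster concluded that the product would lie below the reactant.

Before any number, we have to agree on terms: unless something else is named, an energy here is an electronic energy at ωB97M-V/def2-TZVP on geometries from B3LYP-D3(BJ)/def2-SVP in the gas phase, and a barrier is counted from the reactant at its lowest located minimum.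

Start with the bare quantity, where the calculation finds a barrier of 12.4 kcal/mol in electronic energy above the reactant at its lowest located minimum at ωB97M-V/def2-TZVP//B3LYP-D3(BJ)/def2-SVP in the gas phase. The blind forecast of 20.0 kcal/mol for the barrier in electronic energy above the reactant at its lowest located minimum at ωB97M-V/def2-TZVP//B3LYP-D3(BJ)/def2-SVP in the gas phase came out 7.6 kcal/mol too high.

From here on the saddle point and the reactant stay put, and you only choose which kind of energy to compare them in. The zero-point term comes next, and with it we have a barrier of 11.8 kcal/mol in electronic energy with zero-point energy above the reactant at its lowest located minimum at ωB97M-V/def2-TZVP//B3LYP-D3(BJ)/def2-SVP in the gas phase.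

The enthalpy of activation is the difference in enthalpy between the saddle point and the reactant, which means the electronic energy plus the zero-point energy and the thermal heat content at the chosen temperature. For this step that makes a barrier of 11.4 kcal/mol in enthalpy above the reactant at its lowest located minimum at ωB97M-V/def2-TZVP//B3LYP-D3(BJ)/def2-SVP in the gas phase.

The next rung of the ladder gives a barrier of 12.5 kcal/mol in free energy (harmonic, 1 atm) above the reactant at its lowest located minimum at ωB97M-V/def2-TZVP//B3LYP-D3(BJ)/def2-SVP in the gas phase. Grimme's treatment of the low modes yields a barrier of 12.3 kcal/mol in free energy (low modes after Grimme, 1 atm) above the reactant at its lowest located minimum at ωB97M-V/def2-TZVP//B3LYP-D3(BJ)/def2-SVP in the gas phase. A change of standard state gives a barrier of 12.5 kcal/mol in free energy (harmonic, 1 M) above the reactant at its lowest located minimum at ωB97M-V/def2-TZVP//B3LYP-D3(BJ)/def2-SVP in the gas phase. Applying both settings at once gives a barrier of 12.3 kcal/mol in free energy (low modes after Grimme, 1 M) above the reactant at its lowest located minimum at ωB97M-V/def2-TZVP//B3LYP-D3(BJ)/def2-SVP in the gas phase.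

So much for the climb; now look at where the step leads. The path ends with a reaction energy of -4.5 kcal/mol in electronic energy between the minima at the two ends of the path at ωB97M-V/def2-TZVP//B3LYP-D3(BJ)/def2-SVP in the gas phase. The geometry method gives a reaction energy of -2.2 kcal/mol in electronic energy between the minima at the two ends of the path at B3LYP-D3(BJ)/def2-SVP in the gas phase. The two sides show a reaction energy of -4.5 kcal/mol in electronic energy between the separate, relaxed molecules of the two sides at ωB97M-V/def2-TZVP//B3LYP-D3(BJ)/def2-SVP in the gas phase. As to where the step ends, the blind forecast of -5.0 kcal/mol for the reaction energy in electronic energy between the separate, relaxed molecules of the two sides at ωB97M-V/def2-TZVP//B3LYP-D3(BJ)/def2-SVP in the gas phase came out 0.5 kcal/mol too low, which counts as a hit.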